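What could the forecaster see, and what was hidden from it? It saw the drawn structures, the list of bonds that change, and the level and medium that were asked about. It saw no energy, no length and no bond order. The whole reaction reads `CC[N:5]=[N+:3]=[N-:4].C[C:1]([N+](=O)[O-])=[CH2:9]>>CC[N:5]1[N:3]=[N:4][CH2:9][C@@:1]1(C)[N+](=O)[O-]`, and partner A is `CC[N:5]=[N+:3]=[N-:4]`, which bears N3, N4 and N5, and partner B is `[CH2:9]=[C:1](C)[N+](=O)[O-]`, which bears C1 and C9. From the drawing alone, N5 bears the ethyl group and N4 is the open end of the chain of three nitrogens. C1 bears a methyl group and the nitro group, and C9 is the methylene end of the alkene. N5-C1 forms and N4-C9 forms, so a ring of five atoms closes in the product.

How did the reasoning run from there? The forecaster reasoned that the nitro group would pull the empty orbital of partner B down in energy. It thought that the leading interaction would run from the filled orbital of partner A into that empty orbital. The forecaster mistakenly assumed that the filled orbital would weigh heaviest on N4 (in an azide it is heaviest on the substituted nitrogen, here N5), and it took the empty one to be heaviest on C9. N4-C9 was therefore expected to be considerably more advanced than N5-C1 at the saddle point. The forecaster argued that the groups on C1 and N5 would hold N5-C1 back further. It also thought that C1 would pass its growing negative charge into the nitro group and could wait for its bond. One short and one long forming bond were thus expected. For the barrier, the forecaster judged that partner A would be a middling reagent and partner B a decent one, so that the height should be ordinary for additions of this kind. The forecaster reasoned that such an energy-releasing ring closure, with its second bond still long, should have an early transition state.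

What has to be known before anything else? Whether the orbital energies point the way that was assumed. Between the frontier orbitals, the gap from the HOMO of partner A to the LUMO of partner B at B3LYP-D3(BJ)/def2-SVP, 4.5 eV, is smaller than the gap from the HOMO of partner B to the LUMO of partner A at B3LYP-D3(BJ)/def2-SVP, 7.3 eV.

Which geometry does the saddle point have? The reacting atoms form a ring of five atoms there, and the optimised structure carries a single imaginary frequency of 411i cm-1. How long is the bond at the methylene end? The calculation finds N4-C9 measuring 2.03 Å at the transition state. The forecast of 2.05 Å for N4-C9 was 0.02 Å too long, which counts as a hit. And the bond at the carbon with the nitro group? The same structure has N5-C1 measuring 2.15 Å. On this distance, the forecast of 2.45 Å for N5-C1 was 0.30 Å too long.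

Lengths alone do not say how far a bond has come, so bond orders are needed, and first their definition: charges are IAO charges and bond orders are Wiberg bond orders in the IAO basis, at B3LYP-D3(BJ)/def2-SVP. By that count, N4-C9 has made 43% of its change in bond order at the transition state, and N5-C1 has made 31% of its change in bond order. The alkene bond of partner B shows a C1-C9 bond order of 1.45. How evenly do the changes run? The computed measure is a synchronicity of 0.83 at the transition state, and along the path the bonds change in one stage. Does charge pass between the molecules? In the calculation, partner A has given up 0.04 e of charge at the transition state. For the two new bonds as a pair, on average the two forming bonds stand at 37% of their change in bond order at the transition state. Where on the path does that put the saddle point? The blind forecast that the transition state would be early holds: this is an early transition state.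

What remains is the height, and an energy needs its convention: unless something else is named, an energy here is an electronic energy at ωB97M-V/def2-TZVP on geometries from B3LYP-D3(BJ)/def2-SVP in the gas phase, and a barrier is counted from the separated molecules. The ring closure ends with a reaction energy in electronic energy between the separate, relaxed molecules of the two sides at ωB97M-V/def2-TZVP//B3LYP-D3(BJ)/def2-SVP in the gas phase that comes to -31.7 kcal/mol. The climb to the saddle point comes out as a 16.4 kcal/mol barrier in electronic energy above the separated molecules at ωB97M-V/def2-TZVP//B3LYP-D3(BJ)/def2-SVP in the gas phase. The blind forecast of 18.0 kcal/mol for the barrier in electronic energy above the separated molecules at ωB97M-V/def2-TZVP//B3LYP-D3(BJ)/def2-SVP in the gas phase was 1.6 kcal/mol too high, which counts as a hit.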